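The question asks which bonds change in this step and where its computed barrier stands within its class. The reaction as drawn is `C[Se@:4](=[O:3])[C:7](C)(C)[CH2:5]CC1CC1>>C[Se:4][OH:3].C[C:7](C)=[CH:5]CC1CC1`. As drawn, from left to right, this step is a selenoxide syn elimination. Se4 carries a methyl group, the doubly bonded O3 and C7, and it is drawn as a stereocentre. C7 bears two methyl groups besides Se4 and C5. C5 is a methylene carbon: it holds H5, a second hydrogen and a further methylene group, and that group is attached to a cyclopropyl ring of three carbons. The reactant is one molecule, and the step gives two. H5 passes from C5 to O3: the H5-O3 bond forms and the H5-C5 bond breaks. The C7-Se4 bond breaks as well, and Se4 leaves with its methyl group and O3. In that product O3 and H5 make up a hydroxyl group on Se4, the selenium-oxygen bond is drawn single, and Se4 is drawn with no stereocentre. In the other product, an alkene, C5-C7 rises to a double bond. One level serves throughout, B3LYP-D3(BJ)/def2-SVP, and the energies are electronic; a solvent model enters by single points alone, on the geometries optimised in the gas phase; each barrier stands above the reactant at its lowest located minimum. The barrier of this step is 18.3 kcal/mol in a conductor-like polarizable continuum model of acetonitrile, 17.5 kcal/mol in the SMD (solvation model based on density) continuum model of acetonitrile; the shift with the change of model is -0.8 kcal/mol. Taking the 148 counted steps of the class together, the median shift of the barrier is -0.4 kcal/mol; eight of ten lie between -0.7 kcal/mol and -0.1 kcal/mol; this step, itself counted, lies below that span. When a further step of the class is taken up, the barrier in the SMD model of acetonitrile is estimated as the one in the conductor-like model of acetonitrile less 0.4 kcal/mol, in most cases within 0.3 kcal/mol (so far does the span reach from its median); such a margin leaves each model's own error aside; with 0.3 kcal/mol of margin on 0.4 kcal/mol, eight cases of ten share the sign of the shift, while its size runs from -0.7 kcal/mol to -0.1 kcal/mol: which way is settled, how far is not. Taking this step as the case, 18.3 kcal/mol less 0.4 kcal/mol is 17.9 kcal/mol; computed in the SMD model of acetonitrile, the barrier is 17.5 kcal/mol, so that 0.4 kcal/mol lies between the two, outside the margin; had nothing been taken off, 0.8 kcal/mol would lie between the two.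

How often such an estimate holds was counted on some computed cases of the class; for further cases it may hold less often.

On the same geometries the more reliable ωB97M-V/def2-TZVP puts this step's gas-phase barrier 8.6 kcal/mol higher than B3LYP-D3(BJ)/def2-SVP does.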